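The hydrogen member: `CN1[CH2:8][CH:3]=[CH:7][CH2:9]1>>Cn1[cH:8][cH:3][cH:7][cH:9]1.[H][H]`. The (trimethylsilyl)methyl member: `CN1[CH2:8][CH:3]=[C:7](C[Si](C)(C)C)[CH2:9]1>>Cn1[cH:8][cH:3][c:7](C[Si](C)(C)C)[cH:9]1.[H][H]`. The pair shown is made of two reactions of a single class: from left to right as drawn, a loss of dihydrogen from a five-membered ring (a 1,4-elimination across the ring) each time.

One group on one ring carbon separates the two: C7 carries a hydrogen atom in the hydrogen member and a (trimethylsilyl)methyl group in the (trimethylsilyl)methyl member. In each scheme, the left-hand side is a single molecule: a five-membered ring of one nitrogen and four carbons, with a methyl group on the nitrogen and one ring double bond, C3-C7. C8 and C9 are the two ring carbons joined to the nitrogen, and each has two hydrogens on this side. The right-hand side holds two molecules, dihydrogen and the dehydrogenated ring. The same bonds change in both members. The H8-C8 and C9-H9 bonds are lost, and H8-H9 is the new bond. In the ring, C8-C3 rises to a double bond, C7-C9 rises to a double bond, and C3-C7 drops to a single bond. The changed group sits on C7 on both sides, and C7 is itself an atom whose ring bonds change. It stands next to C9, which gives up H9, and two ring bonds from C8, through C3.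

Lower means further towards the negative; at 1.0 kcal/mol or less apart, two reaction energies are too close to call; structures are not part of the comparison: reactants and products are the gas-phase ones in both media; the level B3LYP-D3(BJ)/def2-SVP and electronic energy are common to the four reaction energies; either member's reaction energy is a difference between the separate, relaxed molecules of the two sides: right-hand side less left-hand side. The reaction energies in the gas phase are 3.6 kcal/mol (the hydrogen member) and 6.4 kcal/mol (the (trimethylsilyl)methyl member); the two differ by 2.8 kcal/mol, with the hydrogen member the lower. The hydrogen member's reaction energy in a conductor-like polarizable continuum model of acetonitrile amounts to 1.4 kcal/mol, the (trimethylsilyl)methyl member's to 4.7 kcal/mol; the hydrogen member's reaction energy is the lower of the two, by 3.3 kcal/mol. The difference, the (trimethylsilyl)methyl member's reaction energy less the hydrogen member's, is itself a reaction energy: that of a formal exchange, the (trimethylsilyl)methyl member's reaction run forwards and the hydrogen member's run backwards. The shifts from the gas phase to the conductor-like model of acetonitrile are -2.2 kcal/mol (the hydrogen member) and -1.7 kcal/mol (the (trimethylsilyl)methyl member); the difference was +2.8 kcal/mol and becomes +3.3 kcal/mol: a change of 0.5 kcal/mol. For 213 pairs from 178 reactions of the class, one reaction energy shifts by 1.1 kcal/mol and a pair's difference by 0.1 kcal/mol (median sizes); in eight pairs out of ten the difference changes by 0.3 kcal/mol at most; of 88 pairs with a lower member in the gas phase, that member is still the lower in the conductor-like model of acetonitrile in 82, the other one in none, and the call is too close in 6; that count includes this pair. For a pair of the class that was not counted, the difference in the gas phase serves as the estimate in the conductor-like model of acetonitrile, to within 0.3 kcal/mol eight times out of ten; in 82 of the 88 ranked pairs the lower member stays the same; for a single reaction energy the median shift is 1.1 kcal/mol, two times the difference's 0.1 kcal/mol or more; what is measured is the change of medium, not the error of the continuum model. For this pair the rule is off by 0.5 kcal/mol, a miss outside the 0.3 kcal/mol that covers eight pairs in ten; in the gas phase as in the conductor-like model of acetonitrile, the lower reaction energy belongs to the hydrogen member.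

How often such an estimate holds was counted on some computed cases of the class; for further cases it may hold less often.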